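`C[C:8]1=[C:6](c2ccccc2F)[CH2:3]S[CH2:4]1`

Look at the ring as drawn. It has five members, and sulfur stands between C3 and C4. C3 carries H3 and C4 carries H4. C3 sits next to C6, which bears the ortho-fluorophenyl group, and C4 sits next to C8, which bears the methyl group. C6 and C8 share the ring double bond. The reaction as drawn is `C[C:8]1=[C:6](c2ccccc2F)[CH2:3]S[CH2:4]1>>C[c:8]1[c:6](-c2ccccc2F)[cH:3]s[cH:4]1.[H][H]`. As drawn, from left to right, this step is a loss of dihydrogen from a five-membered ring (a 1,4-elimination across the ring). The H3-H4 bond forms, and H3-C3 and C4-H4 break. The ring ends up as a thiophene that keeps both of its groups.

The forecaster reasoned that both bonds to hydrogen would have to break at once, with only a weak and long H3-H4 contact to repay them. It pictured the two hydrogens meeting across a wide gap between C3 and C4. The forecaster judged that those two costs would set the barrier. The forecaster argued that two bonds to hydrogen would be worth more than one H3-H4 bond. It expected the new thiophene ring to outweigh that debt and leave the step downhill.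

Now for the climb itself. Unless the sentence names something else, read every energy as electronic energy at ωB97M-V/def2-TZVP on geometries from B3LYP-D3(BJ)/def2-SVP in the gas phase and every barrier as measured from the reactant at its lowest located minimum. This step carries a barrier of 63.5 kcal/mol in electronic energy above the reactant at its lowest located minimum at ωB97M-V/def2-TZVP//B3LYP-D3(BJ)/def2-SVP in the gas phase. The blind forecast of 68.0 kcal/mol for the barrier in electronic energy above the reactant at its lowest located minimum at ωB97M-V/def2-TZVP//B3LYP-D3(BJ)/def2-SVP in the gas phase lies 4.5 kcal/mol over the calculated value.

That figure is bare electronic energy, and one saddle point can be quoted in several kinds of energy. Zero-point energy comes in first, with a barrier of 58.8 kcal/mol in electronic energy with zero-point energy above the reactant at its lowest located minimum at ωB97M-V/def2-TZVP//B3LYP-D3(BJ)/def2-SVP in the gas phase. The enthalpy count gives a barrier of 58.3 kcal/mol in enthalpy above the reactant at its lowest located minimum at ωB97M-V/def2-TZVP//B3LYP-D3(BJ)/def2-SVP in the gas phase. Turning to free energy, the calculation finds a barrier of 59.8 kcal/mol in free energy (harmonic, 1 atm) above the reactant at its lowest located minimum at ωB97M-V/def2-TZVP//B3LYP-D3(BJ)/def2-SVP in the gas phase.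

The treatment of low modes after Grimme gives each vibration an entropy between that of a harmonic oscillator and that of a free rotor, closer to the rotor the softer the vibration, while zero-point energy and enthalpy stay harmonic. With that treatment the same saddle point shows a barrier of 59.4 kcal/mol in free energy (low modes after Grimme, 1 atm) above the reactant at its lowest located minimum at ωB97M-V/def2-TZVP//B3LYP-D3(BJ)/def2-SVP in the gas phase. The other standard state brings a barrier of 59.8 kcal/mol in free energy (harmonic, 1 M) above the reactant at its lowest located minimum at ωB97M-V/def2-TZVP//B3LYP-D3(BJ)/def2-SVP in the gas phase, and beside it stands a barrier of 59.4 kcal/mol in free energy (low modes after Grimme, 1 M) above the reactant at its lowest located minimum at ωB97M-V/def2-TZVP//B3LYP-D3(BJ)/def2-SVP in the gas phase.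

The starting point can be chosen as well. Back in electronic energy, the path's own reactant end gives a barrier of 63.5 kcal/mol in electronic energy above the minimum at the reactant end of the path at ωB97M-V/def2-TZVP//B3LYP-D3(BJ)/def2-SVP in the gas phase.

Now to where the step leads. The path ends with a reaction energy that comes to 16.1 kcal/mol in electronic energy between the minima at the two ends of the path at ωB97M-V/def2-TZVP//B3LYP-D3(BJ)/def2-SVP in the gas phase. The geometry method itself returns a reaction energy that comes to 15.2 kcal/mol in electronic energy between the minima at the two ends of the path at B3LYP-D3(BJ)/def2-SVP in the gas phase. The separated molecules show a reaction energy that comes to 16.6 kcal/mol in electronic energy between the separate, relaxed molecules of the two sides at ωB97M-V/def2-TZVP//B3LYP-D3(BJ)/def2-SVP in the gas phase. The blind forecast of -12.0 kcal/mol for the reaction energy in electronic energy between the separate, relaxed molecules of the two sides at ωB97M-V/def2-TZVP//B3LYP-D3(BJ)/def2-SVP in the gas phase lies 28.6 kcal/mol under the calculated value.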